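`O=[C:5]1[CH:4]=[C:9](c2ccncc2)[C@@H:7]1F>>O=[C:5]=[CH:4]/[C:9](c1ccncc1)=[CH:7]\F`

`O=[C:5]1[CH:4]=[C:9](C2OCCO2)[C@H:7]1F>>O=[C:5]=[CH:4]/[C:9](C1OCCO1)=[CH:7]\F`

Taken from left to right as drawn, the one reaction is an electrocyclic ring opening of a cyclobutenone to a vinylketene and so is the other.

Both reactions start from a four-membered ring with one ketone oxygen and one fluorine, and both end in an open chain. In the ring, C5 carries the oxygen, C7 carries the fluorine and a hydrogen, and C4 and C9 complete the ring, with a double bond between them. On the right-hand side of the 4-pyridyl member and of the 1,3-dioxolan-2-yl member alike, C5-C7 is gone and the ring is open. C5-C4 rises to a double bond, and C5 then bears two double bonds, to the oxygen and to C4. C9-C7 rises to a double bond, and C4-C9 drops to a single bond. The one group changed stands on C9: a 4-pyridyl group in the 4-pyridyl member, a 1,3-dioxolan-2-yl group in the 1,3-dioxolan-2-yl member. The pyridyl ring has six members, one of them nitrogen. The dioxolane ring has five members, two of them oxygen, and is bonded to the chain through the carbon between these oxygens. On both sides the group stands on an atom whose bonds change, C9, next to C7, an end of the broken bond C5-C7.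

A difference of 1.0 kcal/mol or less is too close to call; above that, the lower reaction energy is the more negative or less positive one; one definition serves both members: right-hand side less left-hand side, taken between the reactant and the product, each at its lowest located minimum; at neither level is a structure relaxed again: reactants and products stand as optimised at B3LYP-D3(BJ)/def2-SVP; the four reaction energies are electronic energies, computed for the gas phase. The 4-pyridyl member's reaction energy at B3LYP/def2-SVP amounts to -2.6 kcal/mol, the 1,3-dioxolan-2-yl member's to -8.0 kcal/mol; the two differ by 5.4 kcal/mol, with the 1,3-dioxolan-2-yl member the lower. At B3LYP-D3(BJ)/def2-SVP the reaction energy of the 4-pyridyl member is -3.7 kcal/mol and that of the 1,3-dioxolan-2-yl member -9.3 kcal/mol: the 1,3-dioxolan-2-yl member is lower in reaction energy by 5.6 kcal/mol. The 1,3-dioxolan-2-yl member's reaction energy less the 4-pyridyl member's equals the energy of an exchange on paper, in which the 1,3-dioxolan-2-yl member's reaction runs forwards and the 4-pyridyl member's backwards. Putting B3LYP-D3(BJ)/def2-SVP in place of B3LYP/def2-SVP shifts the 4-pyridyl member's reaction energy by -1.1 kcal/mol and the 1,3-dioxolan-2-yl member's by -1.3 kcal/mol; the difference between the two changes by 0.2 kcal/mol, from -5.4 kcal/mol to -5.6 kcal/mol. Within the class (350 counted pairs from 307 reactions), this change of level shifts a reaction energy by 0.6 kcal/mol and the difference within a pair by 0.4 kcal/mol, median sizes; in eight pairs out of ten the difference changes by at most 0.8 kcal/mol; 253 pairs can be ranked at B3LYP/def2-SVP, and at B3LYP-D3(BJ)/def2-SVP the ranking is unchanged in 238, reversed in none and lost, as too close, in 15; that count includes this pair. If a further pair from the class is to be judged, the difference at B3LYP/def2-SVP serves as the estimate at B3LYP-D3(BJ)/def2-SVP, to within 0.8 kcal/mol eight times out of ten; in 238 of the 253 ranked pairs the lower member stays the same; for a single reaction energy the median shift is 0.6 kcal/mol, above the difference's 0.4 kcal/mol yet under two times that; the counts compare one setting with the other and give no verdict on either level. In this pair the difference changes by 0.2 kcal/mol, within the rule's 0.8 kcal/mol; the ranking is the same both times: the 1,3-dioxolan-2-yl member lies lower at B3LYP/def2-SVP and at B3LYP-D3(BJ)/def2-SVP.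

How often such an estimate holds was counted on some computed cases of the class; for further cases it may hold less often.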